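The bonds to be made and broken, named by their atom labels, can all be read from this drawing: `C[C@H]1[C@H]([N+](=O)[O-])[C@@H:7]2[CH:4]=[N:2][C@H:6]1[N:1]=[N:3]2>>C[C@H]1[C@H]([N+](=O)[O-])[CH:7]=[CH:4][N:2]=[CH:6]1.[N:3]#[N:1]`. As drawn, from left to right, this step is a retro-Diels-Alder loss of dinitrogen from the bridged adduct of an azine and an alkene or allene. C7-N3 breaks and N1-C6 breaks, and no atoms that were apart become bonded. The reactant `C[C@@H]1[C@H:6]2[N:2]=[CH:4][C@H:7]([N:3]=[N:1]2)[C@H]1[N+](=O)[O-]` is a cage with two bridgehead carbons, C7 and C6, each bearing one hydrogen and joined to each other by three bridges of two atoms each. In one bridge, N3 and N1 are double-bonded to each other, with N3 on C7 and N1 on C6. In the second, C4 and N2 are double-bonded to each other, with C4 on C7 and N2 on C6. The third bridge has two saturated carbons: the one on C7 bears the nitro group, and the one on C6 bears the methyl group. N3 and N1 depart as dinitrogen, `[N:3]#[N:1]`, as N3-N1 rises to a triple bond. What remains in `C[C@@H]1[CH:6]=[N:2][CH:4]=[CH:7][C@H]1[N+](=O)[O-]` is a six-membered ring with N2 as its one nitrogen: C7-C4 rises to a double bond, C6-N2 rises to a double bond, and N2-C4 drops to a single bond. The two barriers are taken from the reactant at its lowest located minimum; one level serves throughout, B3LYP-D3(BJ)/def2-SVP in the gas phase, for geometries and harmonic frequencies too; in this class one molecule passes through the saddle point. No vibration is ever at rest; what all of them keep at absolute zero is the zero-point energy, and its change enters the barrier. This step's barrier: 7.1 kcal/mol in electronic energy, 5.2 kcal/mol with zero-point energy; the correction is -1.9 kcal/mol. 562 steps of the class are counted: their median correction is -1.9 kcal/mol, and four of five run from -2.0 kcal/mol to -1.7 kcal/mol; this step's correction lies inside that range. With 1.9 kcal/mol taken off, the electronic barrier met the barrier with zero-point energy within 0.2 kcal/mol in at least four of five counted steps; the same serves for a further step of the class. Checked on this step itself: 5.2 kcal/mol from the rule, 5.2 kcal/mol from the calculation, a distance of 0.0 kcal/mol, inside the margin.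

How often such an estimate holds was counted on some computed cases of the class; for further cases it may hold less often.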